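In `CN1[CH2:4][CH:3]=[C:7](C2OCCO2)[CH2:6]1>>Cn1[cH:4][cH:3][c:7](C2OCCO2)[cH:6]1.[H][H]`, the ring nitrogen bears a methyl group and has C4 and C6 as its two ring neighbours. The step drawn here, read from left to right, is a loss of dihydrogen from a five-membered ring (a 1,4-elimination across the ring).

Which atoms carry the hydrogens that are lost? C4 and C6 are both methylene carbons of the ring, each with two hydrogens as drawn. H4 is one of the pair on C4, and H6 is one of the pair on C6. Each of these carbons is bonded to the nitrogen on one side and to a carbon of the ring's double bond on the other.

What sits on that double bond? It joins C3 and C7. C3 bears one hydrogen and is the ring neighbour of C4. C7 bears no hydrogen: it carries a dioxolane ring, attached through the carbon between that ring's two oxygens, and it is the ring neighbour of C6. The substituent therefore stands directly next to C6, and one atom further along the ring from C4.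

Which bonds to hydrogen change? Two break, H4-C4 and C6-H6, and one forms, H4-H6, which makes the dihydrogen molecule.

What changes in the carbon framework? The ring keeps all its atoms, and the changes there are changes of bond order. C4-C3 rises to a double bond, C7-C6 rises to a double bond, and C3-C7 drops to a single bond.

Does either substituent take part? The dioxolane ring keeps all its bonds as drawn, and the methyl group on nitrogen likewise.

What is new on the right-hand side? The ring is now a pyrrole, and C4 and C6 each bear one hydrogen.

Both barriers count from the reactant at its lowest located minimum, at B3LYP-D3(BJ)/def2-SVP, with geometries and harmonic frequencies of that level, as an ideal gas at 298.15 K and 1 atm; in this class one molecule passes through the saddle point. The Gibbs free energy of activation is the electronic barrier plus the changes in zero-point energy and thermal enthalpy, plus the entropy term, which is minus the temperature times the change in entropy. The barrier goes from 46.6 kcal/mol in electronic energy to 42.0 kcal/mol in free energy: by -4.6 kcal/mol. Four in five of 159 counted reactions of the class show a correction from -4.8 kcal/mol to -3.7 kcal/mol, median -4.1 kcal/mol; here it lies inside that range. Taking 4.1 kcal/mol off the electronic barrier of each of these reactions gave the one in free energy to within 0.7 kcal/mol in at least four cases in five: the margin to keep. Here: 42.5 kcal/mol with the median correction, 42.0 kcal/mol by the calculation: 0.5 kcal/mol apart, inside the margin.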